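The reaction `CC(=O)[N-:8]/[N+:3](C)=[N:7]/C.C[C:6](CC#N)=[CH2:4]>>CC(=O)[N:8]1[N:3](C)[N:7](C)[C@:6](C)(CC#N)[CH2:4]1` asks for two new bonds, N7-C6 and N8-C4. Nothing in the drawing marks a bond as broken outright, yet two bonds lose their double character: N7-N3 drops to a single bond, and C6-C4 drops to a single bond. The three nitrogens N8, N3 and N7 form a chain whose ends both take up a carbon. N7 goes to C6, the alkene carbon that carries a methyl group and the cyanomethyl arm, and N8 goes to C4, the methylene end. N8 bears the acetyl group, while N3 and N7 each bear a methyl group. The formal charges on N8 and N3 are gone on the right-hand side, where N8, N3, N7, C6 and C4 make up a five-membered ring.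

The step drawn here, read from left to right, is a 1,3-dipolar cycloaddition of an azimine to an alkene. The transition state is exo, and at the saddle point the reacting atoms form a ring of five atoms. This saddle point and the minima on both sides were optimised at B3LYP-D3(BJ)/def2-SVP, and each other level in this discussion is a single point on those geometries. Two questions are open. How high is the barrier at each level? And how far does each level stand from the level of the optimisation?

Barriers are counted from the separated molecules; unless something else is named they are given in electronic energy, in the gas phase, at B3LYP-D3(BJ)/def2-SVP. The optimisation level itself places the saddle point at a barrier of 1.3 kcal/mol in electronic energy above the separated molecules at B3LYP-D3(BJ)/def2-SVP in the gas phase. The two partners also form a complex, and from that minimum the calculation arrives at a barrier of 14.5 kcal/mol in electronic energy above the complex of the two partners at B3LYP-D3(BJ)/def2-SVP in the gas phase. Counted from the complex of the two partners the barrier in electronic energy at B3LYP-D3(BJ)/def2-SVP in the gas phase is 13.2 kcal/mol higher than counted from the separated molecules. The depth of the complex is no sharp number here: in a double-zeta basis close partners borrow each other's basis functions, and that lowers both the complex and the transition state by a few kcal/mol against the separated molecules.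

Now the single points on the saddle point and its minima. The first of them yields a barrier of 7.3 kcal/mol in electronic energy above the separated molecules at PBE0-D3(BJ)/def2-TZVP//B3LYP-D3(BJ)/def2-SVP in the gas phase. The second yields a barrier of 4.2 kcal/mol in electronic energy above the separated molecules at ωB97X-D/def2-SVP//B3LYP-D3(BJ)/def2-SVP in the gas phase.

The right-hand side of the step has its own numbers. The optimisation level assigns the step a reaction energy of -47.1 kcal/mol in electronic energy between the separate, relaxed molecules of the two sides at B3LYP-D3(BJ)/def2-SVP in the gas phase. The first single point comes to a reaction energy of -45.7 kcal/mol in electronic energy between the separate, relaxed molecules of the two sides at PBE0-D3(BJ)/def2-TZVP//B3LYP-D3(BJ)/def2-SVP in the gas phase. The second comes to a reaction energy of -56.4 kcal/mol in electronic energy between the separate, relaxed molecules of the two sides at ωB97X-D/def2-SVP//B3LYP-D3(BJ)/def2-SVP in the gas phase.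

What remains is the shift of the barrier, taken in the same order of levels. Going from B3LYP-D3(BJ)/def2-SVP to PBE0-D3(BJ)/def2-TZVP//B3LYP-D3(BJ)/def2-SVP, in electronic energy in the gas phase, raises the barrier, counted from the separated molecules, by 6.0 kcal/mol. Going from B3LYP-D3(BJ)/def2-SVP to ωB97X-D/def2-SVP//B3LYP-D3(BJ)/def2-SVP, in electronic energy in the gas phase, raises the barrier, counted from the separated molecules, by 2.9 kcal/mol.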